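`C/[N:4]=[C:2](\C)[O:3][c:6]1cccc(-c2ccco2)c1>>C[N:4]([C:2](C)=[O:3])[c:6]1cccc(-c2ccco2)c1`

`COC(=O)c1ccc[c:6]([O:3]/[C:2](C)=[N:4]/C)c1>>COC(=O)c1ccc[c:6]([N:4](C)[C:2](C)=[O:3])c1`

Taken from left to right as drawn, each of the two reactions is a Chapman rearrangement.

The single change between the two structures is one group on the benzene ring: the 2-furyl member carries a furan ring there, bonded through the carbon next to the furan oxygen, and the methoxycarbonyl member carries an ester group, bonded through its carbonyl carbon. On the left-hand side of each reaction stands an aryl imidate: C6 of the benzene ring carries O3, O3 is bonded to C2, and C2 bears a methyl group and a double bond to N4, which bears a methyl group of its own. On the right-hand side stands a tertiary amide, with N4 bonded to the benzene ring, to its methyl group and to the carbonyl carbon C2. The bond changes are the same for both members. C6-N4 is the new bond, and C6-O3 is lost. O3-C2 rises to a double bond, and C2-N4 drops to a single bond. The changed group stands further off from these atoms, on neither C6 nor a ring carbon next to it. One ring carbon lies between its point of attachment and C6. On the left-hand side the group is meta to the ring carbon bearing O3, and on the right-hand side it is meta to the ring carbon bearing N4.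

Right-hand side less left-hand side, taken between the reactant and the product, each at its lowest located minimum: that is either member's reaction energy; two reaction energies within 1.0 kcal/mol of each other are too close to call; otherwise the more negative one is named as the lower; what is compared throughout is the reaction energy at B3LYP-D3(BJ)/def2-SVP in the gas phase; the same structures, optimised at B3LYP-D3(BJ)/def2-SVP, are used for both kinds of energy, and the harmonic frequencies come from that level; each free energy is that of ideal gases at 1 atm and 298.15 K. The reaction energies in electronic energy are -21.3 kcal/mol (the 2-furyl member) and -20.6 kcal/mol (the methoxycarbonyl member); neither is named as the lower, since 0.7 kcal/mol is too close to call. In free energy, -21.0 kcal/mol is computed as the reaction energy of the 2-furyl member, -19.7 kcal/mol as that of the methoxycarbonyl member, so that the 2-furyl member lies 1.3 kcal/mol lower. On paper, the methoxycarbonyl member's reaction forwards and the 2-furyl member's backwards add up to an exchange, whose energy is the methoxycarbonyl member's reaction energy less the 2-furyl member's. The step from electronic energy to free energy changes the reaction energy of the 2-furyl member by +0.3 kcal/mol and that of the methoxycarbonyl member by +0.9 kcal/mol; the difference reads +0.7 kcal/mol in electronic energy and +1.3 kcal/mol in free energy and so changes by 0.6 kcal/mol. For 178 counted pairs from 132 reactions of the class, by size, reaction energies shift by 1.0 kcal/mol in the median and differences change by 0.5 kcal/mol; eight in ten differences change by no more than 0.9 kcal/mol; ranking is possible in electronic energy for 67 pairs: in free energy the ranking comes out the same in 55, opposite in none, too close to call in 12; this pair is one of the pairs counted for the class. Looking ahead to the next pair of this class, take the difference in free energy to be its value in electronic energy: within 0.9 kcal/mol of that value eight times out of ten; the lower member stays the lower in 55 of 67 pairs that can be ranked; for a single reaction energy the median shift is 1.0 kcal/mol: at least twice a difference's 0.5 kcal/mol; the accuracy of the harmonic treatment is not what these counts test. Held against that rule, this pair's difference changes by 0.6 kcal/mol, within the rule's 0.9 kcal/mol; and a ranking is possible in free energy (the 2-furyl member lower) but not in electronic energy.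

How often such an estimate holds was counted on some computed cases of the class; for further cases it may hold less often.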